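`CC(C)[S@@:8](=O)[O:7][CH2:9][C:4](Cl)=[CH2:5]`

A ring of five atoms, S8, O7, C9, C4 and C5, is where the bonds change in the rearrangement `CC(C)[S@@:8](=O)[O:7][CH2:9][C:4](Cl)=[CH2:5]>>CC(C)[S:8](=O)([CH2:5][C:4](Cl)=[CH2:9])=[O:7]`. The sulfur atom S8 starts with a single bond to O7, and O7 is joined to the methylene carbon C9; C9 is attached to C4, which carries the chlorine and a double bond to the terminal carbon C5. Reading the drawing across the arrow, C5-S8 forms and C9-O7 breaks, C5-C4 drops to a single bond, C4-C9 rises to a double bond, and O7-S8 gains double-bond character. The three-carbon unit thus ends up attached to sulfur through C5, at the end opposite to the one it started from.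

The second reaction, `CC(C)C[S@@:8](=O)[O:7][CH2:9][C:4](Cl)=[CH2:5]>>CC(C)C[S:8](=O)([CH2:5][C:4](Cl)=[CH2:9])=[O:7]`, has the same ring atoms and differs in one group, the group on S8. The isopropyl member has S8 joined to a carbon that bears two methyl groups; the isobutyl member has S8 joined to a methylene carbon, with the branching one atom out. Either group sits directly on S8, an atom that gains a bond in the step. What does this one change do to the height of the barrier?

Energies are given in electronic energy at ωB97M-V/def2-TZVP//B3LYP-D3(BJ)/def2-SVP in the gas phase and a barrier is counted from the reactant at its lowest located minimum, unless something else is named. In the calculation, from the isobutyl member to the isopropyl member the barrier in electronic energy above the reactant at its lowest located minimum at ωB97M-V/def2-TZVP//B3LYP-D3(BJ)/def2-SVP in the gas phase goes down by 1.7 kcal/mol, from 38.1 kcal/mol to 36.4 kcal/mol.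

Now the two transition states. The charges are IAO charges and the bond orders are of Wiberg's kind, in the IAO basis, at B3LYP-D3(BJ)/def2-SVP. The bond to ask about next is C5-S8, the new bond at the atom that carries the varied group. Which has come further, C5-S8 or C9-O7? At the transition state of the isopropyl member, C5-S8 is less advanced than C9-O7, and C9-O7 is further along than C5-S8 at the transition state of the isobutyl member.

Where on the path does the saddle point stand? The transition state is central in both members. How do the members compare in overall bond change, in the charges on the ring atoms and in how evenly the bonds change? Computed side by side, the two members are about the same in the mean share of their change in bond order that the two forming and breaking bonds have made, the charge on C5, the charge on C9, the charge on O7, the charge on S8 and the synchronicity, all at the transition state.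

The remaining question is where the step ends, with `C=C(Cl)CS(=O)(=O)C(C)C` as the product of the isopropyl member and `C=C(Cl)CS(=O)(=O)CC(C)C` as that of the isobutyl member. The isopropyl member comes to a reaction energy of -11.2 kcal/mol in electronic energy between the reactant and the product, each at its lowest located minimum at ωB97M-V/def2-TZVP//B3LYP-D3(BJ)/def2-SVP in the gas phase for the isopropyl member. The isobutyl member shows a reaction energy of -10.2 kcal/mol in electronic energy between the reactant and the product, each at its lowest located minimum at ωB97M-V/def2-TZVP//B3LYP-D3(BJ)/def2-SVP in the gas phase for the isobutyl member.

For the method that supplied the geometries, the barrier in electronic energy above the reactant at its lowest located minimum at B3LYP-D3(BJ)/def2-SVP in the gas phase for the isopropyl member, 34.9 kcal/mol, is lower than that for the isobutyl member, 37.4 kcal/mol.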